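The reactant `C[N@@H+]([O-])C#N` carries three substituents and one hydrogen on a positively charged nitrogen: a one-carbon alkyl group, a negatively charged oxygen and a cyano group. With the reacting atoms labelled it reads `C[N@@H+:3]([O-:1])[C:2]#N`, so the oxygen is O1, the cyano carbon is C2 and the nitrogen is N3. In the product `C[NH:3][O:1][C:2]#N` the formal charges are gone, and the cyano carbon sits on oxygen. Two bonds tell the whole change: O1-C2 forms, and N3-C2 breaks. The O1-N3 bond is drawn single on both sides, so C2 passes from one end of that bond to the other, and the reacting atoms close a ring of three atoms at the transition state.

How high is the barrier to such a migration, and what can be said of it before this case itself is treated? One route is to look at related reactions that have been put through the same procedure.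

What makes these reactions one class: O1-C2 forms, and N3-C2 breaks; one reactant molecule; the RGD1 data set, computed anew at B3LYP-D3(BJ)/def2-SVP. Nothing else is shared by rule. The numbers of the class are counted over the 47 reactions of this class from the RGD1 data set that we have computed anew, each with a path of our own that joins its two ends.

An energy scale is needed from here on: unless something else is named, an energy here is an electronic energy at ωB97M-V/def2-TZVP on geometries from B3LYP-D3(BJ)/def2-SVP in the gas phase, and a barrier is counted from the minimum at the reactant end of the path. How close does such a card come to its own members? Tested on itself, the card returns a mean absolute error of 8.0 kcal/mol for the card's own estimate of the barrier in electronic energy (the median of the other members), each member left out in turn. The anchor it offers is a median barrier of the class of 27.2 kcal/mol in electronic energy above the minimum at the reactant end of the path. The spread around that anchor is marked at one end by a 10th-percentile barrier of the class of 18.2 kcal/mol. At the other end stands a 90th-percentile barrier of the class of 35.3 kcal/mol.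

What does the card say for the migration of C2 considered here? In the event, the class card's estimate of 27.5 kcal/mol for the barrier in electronic energy above the minimum at the reactant end of the path at ωB97M-V/def2-TZVP//B3LYP-D3(BJ)/def2-SVP in the gas phase, made without this reaction, came out 9.0 kcal/mol too high. That figure is an estimate and in no sense a treatment of this molecule. The optimised path for this reaction has an 18.5 kcal/mol barrier in electronic energy above the minimum at the reactant end of the path at ωB97M-V/def2-TZVP//B3LYP-D3(BJ)/def2-SVP in the gas phase. Its two ends are separated by a reaction energy of -28.6 kcal/mol in electronic energy between the minima at the two ends of the path at ωB97M-V/def2-TZVP//B3LYP-D3(BJ)/def2-SVP in the gas phase. Beside it, the card holds a median reaction energy of the class of -24.0 kcal/mol in electronic energy.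

The geometry of the three-atom ring remains. Where do the two changing bonds stand at the saddle point? Among the collected transition states the card records a 10th-percentile O1-C2 length of 1.65 Å at the transition states of the class and a 90th-percentile N3-C2 length of 1.99 Å. For the forming bond, the class card's estimate of 1.71 Å for O1-C2 at the transition state, made without this reaction, came out 0.09 Å too long. For the breaking bond, the class card's estimate of 1.59 Å for N3-C2 at the transition state, made without this reaction, came out 0.15 Å too long. The located saddle point of this reaction has lengths of 1.62 Å for O1-C2 and 1.44 Å for N3-C2 at the transition state. To speak of how far either bond has changed a convention is required: by bond order is meant the Wiberg bond order in the IAO basis, at B3LYP-D3(BJ)/def2-SVP. On that basis, at the transition state, O1-C2 is further along than N3-C2. As to its place along the path, the transition state is early.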